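What does this step do to its atoms, and what can I carry from its barrier to a further step of the same class?

Start with the groups on the reacting atoms in `[H]/N=[C:2](C)/[CH:4]=[C:1](/C)[O:7]C>>[H]/N=[C:2](\C)[O:7]C.C[C:1]#[CH:4]`: C2 carries a methyl group and the imine nitrogen with its hydrogen, C4 carries one hydrogen, and C1 carries a methyl group and the methoxy oxygen O7. The steps classed with this one are steps that start from one molecule, taken from a public data set and computed anew; they share one pattern of bonds with it: a carbon-oxygen bond forms, a carbon-carbon bond breaks, a carbon-oxygen bond breaks and a carbon-carbon double bond becomes a triple bond. In the steps of one class the same bonds change and the same ones share an atom; the members have at most 10 non-hydrogen atoms.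

The reactant is one open chain: an imine carbon, C2, linked through C4 to the enol ether carbon C1. C4 has a single bond to C2 and a double bond to C1. O7 bears a methyl group of its own and is bonded to C1 alone, and three bonds separate it from C2 along the chain. In this step the methoxy group changes carbons: C1-O7 breaks and C2-O7 forms. C2-C4 breaks as well, and the one molecule becomes two. C1-C4 rises to a triple bond. At the saddle point C1, C4, C2 and O7 form a ring of four atoms. One product, `[H]/N=[C:2](\C)[O:7]C`, has C2 bearing O7, the methyl group and the imine nitrogen. The other is propyne, `[CH:4]#[C:1]C`, with a methyl group on C1 and one hydrogen on C4.

Measured from the minimum at the reactant end of the path, the two barriers share one level, B3LYP-D3(BJ)/def2-SVP, which also gave geometries and harmonic frequencies; the gas counts as ideal, 1 atm, 298.15 K; in this class one molecule passes through the saddle point. Zero-point energy, thermal enthalpy and entropy all change on the way up; the first two changes, and minus the temperature times the third, make the electronic barrier a free energy of activation. For this step the calculation gives 93.4 kcal/mol in electronic energy and 89.7 kcal/mol in free energy: its correction is -3.7 kcal/mol. Four in five of 78 counted steps of the class show a correction from -4.5 kcal/mol to -2.0 kcal/mol, median -3.0 kcal/mol; this step's correction lies inside that range. With only the electronic barrier of a further step in hand: take off 3.0 kcal/mol, keep 1.5 kcal/mol as margin; at least four of five counted steps lay inside. What the median correction gives here, 90.4 kcal/mol, misses the computed 89.7 kcal/mol by 0.7 kcal/mol: inside the margin.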